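What could the forecaster see? It saw the drawn structures and the bonds that change, and it saw no number of the calculation. I write the step down: `FC(CO[C@@](C([C@H](CCCC)C(O)=O)=C)([O-:1])[NH2+:10]CCC)(F)F.c1c[c:9](=[O:3])[nH:5]cc1>>C=C([C@@]([OH:1])(OCC(F)(F)F)[NH:10]CCC)[C@H](CCCC)C(O)=O.[c:9]1([OH:3])[n:5]cccc1`.

I read the left side. O1 carries a negative charge and N10 a positive one. Both stand on one carbon, which also bears the trifluoroethoxy group. The pyridone has H5 on N5 and O3 on C9. On the right both charges are gone. O1-H5 and H10-O3 form. N10-H10 and N5-H5 break.

The drawing shows a proton relay by way of 2-pyridone that turns a zwitterionic tetrahedral adduct into the neutral form.

Now the forecaster's reasoning. The forecaster pictured the pyridone as a two-point shuttle. It reasoned that the zwitterion would be a very high-energy form in the gas phase because separated charges sit on atoms bonded to the same carbon. It judged O1 to be a strongly basic alkoxide and N10 an acidic ammonium centre. It concluded that neutralising this charge pair should release a great deal of energy. The forecaster inferred its figure for the barrier from that release.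

Then the transition state. The forecaster expected H5 to be further along than H10 at the transition state. It reasoned that N5 would surrender H5 readily to the alkoxide. It thought O3 a poor base until the ring gained anionic character. H5 should therefore sit largely on O1, and H10 should remain clearly apart from O3. The forecaster guessed one length for O1-H5 and one for H10-O3 from that picture.

I turn to the calculation.

The neural network potential OrbMol v2 supplied the energies and geometries. Barriers count from the minimum at the start of the path, in gas-phase electronic energy; at the start of the path the molecules lie together as one complex.

How high does the barrier lie? The calculation yields a barrier of 5.0 kcal/mol. The blind forecast of 2.5 kcal/mol for the barrier came out 2.5 kcal/mol too low. Next comes a reaction energy of -0.6 kcal/mol from the first minimum to the last, with the products together as one complex. At this level, and between these minima, the step releases less energy than the forecaster expected. The start is one located arrangement of the partners, in one conformer, which need not be the lowest.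

I go to the geometry. The bond orders are Wiberg values, by GFN2-xTB.

I take the two bonds that break. The reactant has N10-H10 of length 1.04 Å at the path's start and N5-H5 measuring 1.05 Å at the path's reactant end. At the transition state, N5-H5 in the transition state, 1.39 Å, is longer than N10-H10, 1.12 Å. The same structure carries N10-H10 with a bond order of 0.65 at the transition state and N5-H5 with a bond order of 0.31. In the pyridone ring it shows O3-C9 with a bond order of 1.37.

Now O1-H5. The optimised saddle point shows an O1-H5 length of 1.12 Å at the saddle. The forecast of 1.10 Å for O1-H5 was 0.02 Å too short. Its bonding there comes to O1-H5 with a bond order of 0.55. The product has an O1-H5 distance of 0.99 Å at the end of the path.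

Then H10-O3. In the product I see H10-O3 measuring 1.01 Å at the path's end. The saddle point has H10-O3 with a bond order of 0.23 at the transition state and H10-O3 measuring 1.43 Å at the transition state. The guess of 1.40 Å for H10-O3 came out 0.03 Å too short. The potential imitates ωB97M-V with def2-TZVPD. The energy of the saddle point was lowered by three tenths of a kcal/mol, to match DFT on related steps. Zero-point energy is missing from the electronic energies, while a hydrogen moves in this step. A hydrogen bond that is not drawn joins a hydrogen on nitrogen of the substrate to a carbonyl oxygen of the substrate at the start and at the transition state.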